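`C[C:1](=[CH2:3])[CH2:6][O:8][S@:4](=O)c1ccc([N+](=O)[O-])cc1`

I start with the ring at the transition state. It has five atoms: S4, O8, C6, C1 and C3. Here is the step I have to follow: `C[C:1](=[CH2:3])[CH2:6][O:8][S@:4](=O)c1ccc([N+](=O)[O-])cc1>>C[C:1]([CH2:3][S:4](=O)(c1ccc([N+](=O)[O-])cc1)=[O:8])=[CH2:6]`. The step drawn here, read from left to right, is a [2,3] rearrangement of an allyl sulfinate to an allyl sulfone.

Now I read the drawing. C6 is a methylene end, bonded to O8 on the left. C3 is the other methylene end, and C1 sits between them with its methyl group. S4 carries the aryl ring with its nitro group and a second oxygen, and both stay on sulfur. The new bond is clear: C3-S4 forms. C6-O8 breaks. C3-C1 drops to a single bond. C1-C6 rises to a double bond. O8-S4 rises to a double bond as well.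

That settles the connectivity. Now the open questions. How high is the saddle point that carries these changes? Which number do I call the barrier? Does that number move with the kind of energy? Does it move with the method on the same structures?

I need a convention. Unless something else is named, an energy here is an electronic energy at ωB97M-V/def2-TZVP on geometries from B3LYP-D3(BJ)/def2-SVP in the gas phase and a barrier is counted from the reactant at its lowest located minimum. On that footing, the step has a barrier that comes to 37.5 kcal/mol in electronic energy above the reactant at its lowest located minimum at ωB97M-V/def2-TZVP//B3LYP-D3(BJ)/def2-SVP in the gas phase.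

I take the next term. Zero-point energy is the vibrational energy a molecule keeps in its lowest vibrational state, even at absolute zero. With it, the step has a barrier that comes to 36.2 kcal/mol in electronic energy with zero-point energy above the reactant at its lowest located minimum at ωB97M-V/def2-TZVP//B3LYP-D3(BJ)/def2-SVP in the gas phase. Seen from the geometry's own method, going from electronic energy to electronic energy with zero-point energy at B3LYP-D3(BJ)/def2-SVP in the gas phase lowers the barrier, counted from the reactant at its lowest located minimum, by 1.3 kcal/mol.

Enthalpy is my next stop, and I write down a barrier that comes to 36.1 kcal/mol in enthalpy above the reactant at its lowest located minimum at ωB97M-V/def2-TZVP//B3LYP-D3(BJ)/def2-SVP in the gas phase. Again from the geometry's own method, going from electronic energy to enthalpy at B3LYP-D3(BJ)/def2-SVP in the gas phase lowers the barrier, counted from the reactant at its lowest located minimum, by 1.4 kcal/mol.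

Free energy comes now, and the step has a barrier that comes to 36.8 kcal/mol in free energy (harmonic, 1 atm) above the reactant at its lowest located minimum at ωB97M-V/def2-TZVP//B3LYP-D3(BJ)/def2-SVP in the gas phase. From the geometry's own method, going from electronic energy to free energy (harmonic, 1 atm) at B3LYP-D3(BJ)/def2-SVP in the gas phase moves the barrier, counted from the reactant at its lowest located minimum, by 0.7 kcal/mol: the two values count as about the same.

I change the treatment of the low modes and note a barrier that comes to 36.4 kcal/mol in free energy (low modes after Grimme, 1 atm) above the reactant at its lowest located minimum at ωB97M-V/def2-TZVP//B3LYP-D3(BJ)/def2-SVP in the gas phase.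

Then I change the standard state and keep the harmonic modes, which leaves me a barrier that comes to 36.8 kcal/mol in free energy (harmonic, 1 M) above the reactant at its lowest located minimum at ωB97M-V/def2-TZVP//B3LYP-D3(BJ)/def2-SVP in the gas phase. The geometry's own method gives the same picture of this move: going from electronic energy to free energy (harmonic, 1 M) at B3LYP-D3(BJ)/def2-SVP in the gas phase moves the barrier, counted from the reactant at its lowest located minimum, by 0.7 kcal/mol: the two values count as about the same. Both changes at once bring me to a barrier that comes to 36.4 kcal/mol in free energy (low modes after Grimme, 1 M) above the reactant at its lowest located minimum at ωB97M-V/def2-TZVP//B3LYP-D3(BJ)/def2-SVP in the gas phase.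

Now I hold the structures still and change the method. Level after level on the same structures (the saddle point and the minima on both sides, from B3LYP-D3(BJ)/def2-SVP), the barrier in electronic energy above the reactant at its lowest located minimum in the gas phase reads 36.0 kcal/mol at B3LYP-D3(BJ)/def2-SVP, 43.3 kcal/mol at M06-2X/6-31G(d), 37.8 kcal/mol at PBE0-D3(BJ)/def2-SVP, 40.5 kcal/mol at ωB97X-D/6-311+G(d,p) and 37.5 kcal/mol at ωB97M-V/def2-TZVP.

I go through the comparisons one at a time. Set against B3LYP-D3(BJ)/def2-SVP, M06-2X/6-31G(d)//B3LYP-D3(BJ)/def2-SVP raises the barrier, counted from the reactant at its lowest located minimum, by 7.3 kcal/mol; both barriers are in electronic energy in the gas phase. Next, set against B3LYP-D3(BJ)/def2-SVP, PBE0-D3(BJ)/def2-SVP//B3LYP-D3(BJ)/def2-SVP raises the barrier, counted from the reactant at its lowest located minimum, by 1.8 kcal/mol; both barriers are in electronic energy in the gas phase. Then, set against B3LYP-D3(BJ)/def2-SVP, ωB97X-D/6-311+G(d,p)//B3LYP-D3(BJ)/def2-SVP raises the barrier, counted from the reactant at its lowest located minimum, by 4.5 kcal/mol; both barriers are in electronic energy in the gas phase.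

Where does the step lead? The step shows a reaction energy that comes to 3.5 kcal/mol in electronic energy between the minima at the two ends of the path at B3LYP-D3(BJ)/def2-SVP in the gas phase. The step closes with a reaction energy that comes to -10.4 kcal/mol in electronic energy between the minima at the two ends of the path at ωB97M-V/def2-TZVP//B3LYP-D3(BJ)/def2-SVP in the gas phase.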